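I start from what is drawn. The trifluoromethyl reaction is `FC(F)(F)[C:2]([CH:10]=[C:5]=[O:8])=[O:1].C[C:9](CC(F)F)=[O:4]>>C[C@:9]1(CC(F)F)[O:1][C:2](C(F)(F)F)=[CH:10][C:5](=[O:8])[O:4]1`. The phenyl partner is `c1ccc([C:2]([CH:10]=[C:5]=[O:8])=[O:1])cc1`. The ketone `C[C:9](CC(F)F)=[O:4]` is common to both. The varied group sits on C2. C2 carries O1 and C10. O1 is a reacting atom: O1-C9 forms. The other new bond is C5-O4. I read the rest off the drawing. O1-C2 drops to a single bond. C2-C10 rises to a double bond. C10-C5 and C9-O4 each drop to a single bond. The drawn product holds a six-membered ring. So the group stands on an atom that keeps its neighbours and changes its bonds to two of them.

What would the change do? The forecaster expected the barrier to hang on how electrophilic C5 would be. It reasoned that a phenyl group would stabilize the reactant through conjugation and spread charge away from C5. It reasoned that a trifluoromethyl group would do the opposite and concentrate positive character at C5. The forecaster expected the trifluoromethyl member to have the lower barrier, and it guessed a definite size for the gap.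

What follows is electronic energy at ωB97M-V/def2-TZVP on geometries from B3LYP-D3(BJ)/def2-SVP in the gas phase wherever nothing else is named, with each barrier counted from the separated molecules. The order of the two barriers comes first. The blind forecast that the trifluoromethyl member would have the lower barrier holds: the barrier in electronic energy above the separated molecules at ωB97M-V/def2-TZVP//B3LYP-D3(BJ)/def2-SVP in the gas phase for the trifluoromethyl member, 1.3 kcal/mol, is lower than that for the phenyl member, 2.8 kcal/mol. With phenyl on C2 in place of trifluoromethyl, the barrier in electronic energy above the separated molecules at ωB97M-V/def2-TZVP//B3LYP-D3(BJ)/def2-SVP in the gas phase of the phenyl member lies 1.5 kcal/mol above that of the trifluoromethyl member. The blind forecast of 4.0 kcal/mol for the gap by which the trifluoromethyl member would lie below the other, both barriers taken in electronic energy above the separated molecules at ωB97M-V/def2-TZVP//B3LYP-D3(BJ)/def2-SVP in the gas phase, came out 2.5 kcal/mol too large.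

Now I look at each transition state. The bond orders are of Wiberg's kind, in the IAO basis, at B3LYP-D3(BJ)/def2-SVP. The group stands on C2, and O1 is bonded to C2. I take up O1-C9 now. O1-C9 at the transition state of the phenyl member, 2.30 Å, is shorter than that bond at the transition state of the trifluoromethyl member, 2.37 Å. I turn to C5-O4. The two members are about the same in the C5-O4 distance and the mean share of their change in bond order that the two forming bonds have made, all at the transition state.

Within each member I set the two forming bonds side by side. C5-O4 at the transition state of the trifluoromethyl member, 1.95 Å, is shorter than O1-C9, 2.37 Å. At the transition state of the trifluoromethyl member, C5-O4 is further along than O1-C9. For phenyl I do the same. C5-O4 at the transition state of the phenyl member, 1.97 Å, is shorter than O1-C9, 2.30 Å.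

How evenly do the two bonds change? The synchronicity at the transition state of the trifluoromethyl member, 0.46, is smaller than that at the transition state of the phenyl member, 0.61. Where on the path do both transition states stand? The transition state is early in both members. Where does the step end? The reaction energy in electronic energy between the separate, relaxed molecules of the two sides at ωB97M-V/def2-TZVP//B3LYP-D3(BJ)/def2-SVP in the gas phase for the trifluoromethyl member, -28.2 kcal/mol, and that for the phenyl member, -29.1 kcal/mol, are about the same.

Does the O1-C9 distance at the transition state go along with the barrier here?

In this pair the lower barrier in electronic energy above the separated molecules at ωB97M-V/def2-TZVP//B3LYP-D3(BJ)/def2-SVP in the gas phase goes with the longer O1-C9 distance at the transition state.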